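`C=[C:9]([OH:5])/[C:2](N)=[C:7](/C)O>>C=[C:9]=[C:2](N)[C:7](C)(O)[OH:5]`

Of the three carbon atoms in the chain that joins the two enol groups, is it the middle one, the carbon that bears the amino group, that is most negative at the transition state of the three places?

As drawn, the reactant is a diene with a hydroxyl group on each of C9 and C7 and an amino group between them. The product is an allene beside a carbon with two hydroxyl groups and a methyl group. One hydroxyl group changes its carbon: C7-O5 forms and C9-O5 breaks.

The IAO charges on the labelled atoms, at B3LYP-D3(BJ)/def2-SVP, in e, each at the reactant end of the path, at the transition state and at the product end: C7 0.25, 0.41, 0.41; C2 -0.04, -0.17, 0.04; C9 0.20, 0.17, -0.05; O5 -0.46, -0.41, -0.52.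

C2 is the carbon that bears the amino group, bonded to C7 on one side and to C9 on the other, and of the three places it is at the transition state that C2 is most negative: by 0.13 e against the reactant end of the path, by 0.21 e against the product end.

C7 is the carbon with the methyl group and a hydroxyl group of its own, the one that receives O5, and on the way to the transition state C7 has become more positive by 0.16 e: the largest such shift among the labelled atoms.

The Wiberg bond orders (IAO basis, at B3LYP-D3(BJ)/def2-SVP) of the bonds that change, again at the reactant end of the path, the transition state and the product end: C7-O5 0.00, 0.64, 0.98; C9-O5 1.02, 0.61, 0.01; C2-C7 1.59, 1.01, 0.93; C2-C9 1.09, 1.42, 1.79.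

O5 is the oxygen of the migrating hydroxyl group, and with C9, C2 and C7 it closes the ring of four atoms at the transition state; among the bonds that form or break the one furthest along at the transition state is C7-O5, which forms, at 65% of its change in bond order; the one least far along is C9-O5, which breaks, at 40%.

In the mode that belongs to the single imaginary frequency of 518i cm-1 at the transition state, C9-O5 has the largest share of the stretching of the two forming and breaking bonds: 75%.

Added up over the changing bonds that end at one atom, the Wiberg orders at the reactant end of the path, at the transition state and at the product end come to: C2 (C2-C7 and C2-C9): 2.68, 2.43, 2.72, lowest at the transition state; C7 (C7-O5 and C2-C7): 1.59, 1.65, 1.91, at the transition state neither lowest nor highest by as much as 0.10.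

Where a labelled atom with two or more changing bonds is more negative at the transition state than at either end of the path, the sum of these bonds' orders is lowest at the transition state, by 0.10 or more against both ends, in 95 of every 100 such atoms in the steps computed for this set as this one was, neither lowest nor highest by that much in 5, and highest in 0; C2 belongs to the 95 with the lowest sum at the transition state.

For the passage of the hydroxyl group from C9 to C7 the calculation gives a barrier of 71.5 kcal/mol in electronic energy above the minimum at the reactant end of the path at ωB97M-V/def2-TZVP//B3LYP-D3(BJ)/def2-SVP in the gas phase.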